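`C[N+:2](=[CH2:8])[C-:4](C(=O)C(F)F)[C:9](C(F)F)=[O:6]`

A methyl group sits on N2, a difluoromethyl group on the carbonyl carbon C9, and a difluoroacetyl group on C4, and C8 is a methylene end: `C[N+:2](=[CH2:8])[C-:4](C(=O)C(F)F)[C:9](C(F)F)=[O:6]>>C[N:2]1[CH2:8][O:6][C:9](C(F)F)=[C:4]1C(=O)C(F)F`. The step drawn here, read from left to right, is a ring closure of an acyl azomethine ylide to a 4-oxazoline. The reactant `[CH2:8]=[N+:2](C)[C-:4](C(=O)C(F)F)[C:9](=[O:6])C(F)F` is a neutral molecule with a formal positive charge on N2 and a formal negative charge on C4. N2 and C8 are joined by a double bond, C9 and O6 by a carbonyl double bond, and C9 is bonded directly to C4. The product `C[N:2]1[CH2:8][O:6][C:9](C(F)F)=[C:4]1C(=O)C(F)F` is an isomer of the reactant and carries no formal charges. Its new bond is C8-O6, which joins the methylene carbon to the carbonyl oxygen. No bond breaks in the drawing. N2-C8 drops to a single bond, C9-O6 drops to a single bond, and C4-C9 rises to a double bond. O6 has one bond to C9 on the reactant side and links C8 and C9 on the product side. The product holds a five-membered ring with one nitrogen and one oxygen in it, and its carbon-carbon double bond lies inside that ring. Throughout this class one molecule becomes another; everything here is at B3LYP-D3(BJ)/def2-SVP in the gas phase, the geometries and harmonic frequencies too; both reaction energies are differences between the reactant and the product, each at its lowest located minimum, product side less reactant side; ideal gases, 1 atm for each species, 298.15 K: so the free energies are defined; the entropy term is the step's change of entropy times minus the temperature, and entropy that is lost gives that term a plus sign. The electronic reaction energy of this step, -6.1 kcal/mol, becomes -4.9 kcal/mol in free energy: the correction amounts to +1.2 kcal/mol. As many molecules come out as went in, so free motion is neither won nor lost to speak of: the entropy term alone comes to +0.3 kcal/mol; zero-point energy and thermal enthalpy make up the other +0.9 kcal/mol of the correction. Taking every class together, over 17,607 computed steps in which one molecule becomes another, none larger than 26 non-hydrogen atoms, the corrections centre on a median of +0.1 kcal/mol, with four in five between -1.6 kcal/mol and +3.1 kcal/mol; a step of an unknown class can go by the rule by the count of molecules: its electronic reaction energy alone, with a margin of 3.0 kcal/mol. Within the class, over 55 counted steps, the correction has its median at +1.3 kcal/mol; +0.8 kcal/mol to +1.8 kcal/mol holds four of five; this step's own correction lies inside that range. The class's own rule puts the reaction energy in free energy of a further step of the class at its electronic reaction energy plus 1.3 kcal/mol, margin 0.5 kcal/mol (that range's widest reach from the median: at least four in five of the counted corrections are inside that margin); such a margin covers the correction alone and says nothing of how accurate either reaction energy is. Worked on this step, the rule by the count of molecules keeps -6.1 kcal/mol; the calculation has -4.9 kcal/mol; the two lie 1.2 kcal/mol apart, inside the count's margin of 3.0 kcal/mol. The class's rule on this step: -6.1 kcal/mol plus 1.3 kcal/mol gives -4.8 kcal/mol, which lies 0.1 kcal/mol from the computed -4.9 kcal/mol, inside the class's margin of 0.5 kcal/mol; here the class's rule comes nearer.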